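The question is which bonds change in `COc1cccc([C:4](=[O:7])[CH2:8][SiH3:9])c1>>COc1cccc([C:4]([O:7][SiH3:9])=[CH2:8])c1`, how the transition state looks and how high the barrier is.

The forecaster thought at once of Si9 bridging C8 and O7 in a cyclic transition state. The step drawn here, read from left to right, is a 1,3-shift of a silyl group from carbon to oxygen.

The structures show what has to change. In the reactant, C4 carries the carbonyl oxygen O7, the methylene carbon C8 and an aryl ring with a methoxy group in the meta position, and Si9 sits on C8. In the product, Si9 sits on O7, and C8 has become a methylene end. Si9 thus travels from C8 to O7, and C4 is the atom between these two. The Si9-O7 bond forms and the Si9-C8 bond breaks. The C4-O7 bond drops to a single bond, and the C8-C4 bond rises to a double bond. The aryl ring and the methoxy group carry no drawn change.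

The forecaster reasoned that O7 would act as the nucleophile attacking silicon. It argued that silicon would have to lengthen its bond to carbon considerably to reach oxygen, and that this cost would fix the height of the barrier. The forecaster pictured both partial bonds as elongated at the transition state. It guessed that the silicon-carbon distance would be the longer of the two, in a nearly symmetric bridge. From this the forecaster concluded that the transition state would be central.

The path runs in one stage, over a transition state with a single imaginary frequency of 477i cm-1. Of the stretching of the two forming and breaking bonds in the imaginary mode, Si9-C8 makes up 69%. The two ends of the path frame the motion of Si9: it begins with an Si9-C8 distance of 1.90 Å at the reactant end of the path and finishes with an Si9-O7 distance of 1.68 Å at the product end of the path.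

The optimised transition state has an Si9-O7 distance of 1.91 Å at the transition state, and the forecast of 2.10 Å for Si9-O7 came out 0.19 Å too long. The same structure has an Si9-C8 distance of 2.25 Å, and the forecast of 2.30 Å for Si9-C8 came out 0.05 Å too long, which counts as a hit.

Bond orders are Wiberg bond orders in the IAO basis and charges are IAO charges, at B3LYP-D3(BJ)/def2-SVP. The transition state carries Si9-O7 with a bond order of 0.46 at the transition state and Si9-C8 with a bond order of 0.42. The other two bonds of the frame show C8-C4 with a bond order of 1.34 and C4-O7 with a bond order of 1.34. Si9-O7 has covered 57% of the way to its product bond order, and Si9-C8 has covered 54% of the way to its product bond order. On average the two forming and breaking bonds stand at 55% of their change in bond order. As to the look of the transition state, the blind forecast that the transition state would be central holds: this is a central transition state.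

The charges come next, atom by atom. Si9 carries 0.64 e on Si9 at the reactant end of the path and then 0.76 e on Si9 at the transition state. O7 carries -0.41 e on O7 at the reactant end of the path and then -0.50 e on O7 at the transition state. C8 has -0.57 e on C8 at the reactant end of the path and then -0.53 e on C8 at the transition state.

It remains to ask how high the climb is. Unless something else is named, barriers are counted from the reactant at its lowest located minimum and given in electronic energy, in the gas phase, at ωB97M-V/def2-TZVP//B3LYP-D3(BJ)/def2-SVP. The medium comes first. Going from the gas phase to the SMD (solvation model based on density) continuum model of acetonitrile at B3LYP-D3(BJ)/def2-SVP, in electronic energy, moves the barrier, counted from the reactant at its lowest located minimum, by 0.1 kcal/mol: the two values count as about the same. Going from the gas phase to the SMD (solvation model based on density) continuum model of toluene at B3LYP-D3(BJ)/def2-SVP, in electronic energy, moves the barrier, counted from the reactant at its lowest located minimum, by 0.3 kcal/mol: the two values count as about the same. Between the two ends of the step the calculation places a reaction energy that comes to -5.7 kcal/mol between the reactant and the product, each at its lowest located minimum, in electronic energy at ωB97M-V/def2-TZVP//B3LYP-D3(BJ)/def2-SVP in the gas phase. For the climb itself, one set of structures, the saddle point and the minima on both sides as optimised at B3LYP-D3(BJ)/def2-SVP, gives a barrier in electronic energy above the reactant at its lowest located minimum in the gas phase of 31.3 kcal/mol at B3LYP-D3(BJ)/def2-SVP, 29.2 kcal/mol at B3LYP-D3(BJ)/def2-TZVP, 33.8 kcal/mol at ωB97X-D/6-311+G(d,p), 30.3 kcal/mol at ωB97X-D/def2-TZVP and 27.5 kcal/mol at ωB97M-V/def2-TZVP. The blind forecast of 33.0 kcal/mol for the barrier in electronic energy above the reactant at its lowest located minimum at ωB97M-V/def2-TZVP//B3LYP-D3(BJ)/def2-SVP in the gas phase came out 5.5 kcal/mol too high.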